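How high is the barrier of this step, when one and the same saddle point can be quoted as several numbers?

Begin with what sits on the reacting atoms in `COC(=O)[CH:3]=[N+:9]=[N-:6].c1cncc(C[C:8]#[CH:1])c1>>COC(=O)[C@H:3]1[N:9]=[N:6][C:8](Cc2cccnc2)=[CH:1]1`. C3 carries the ester group and one hydrogen, and it is bonded to N9, which is bonded in turn to the terminal nitrogen N6. In the other molecule, C1 is the alkyne end that bears a hydrogen, and C8 carries a methylene group bearing a pyridine ring. The step drawn here, read from left to right, is a 1,3-dipolar cycloaddition of a diazo compound to an alkyne. The new bonds are C3-C1 and N6-C8. C3-N9 drops to a single bond, and C1-C8 goes from a triple to a double bond. The product has a ring of five atoms, and C3 stays in that ring with its ester group.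

Before looking at any energy, ask what the structures alone suggest. The forecaster reasoned that the dipole must bend, so an activated dipole meeting an unactivated alkyne should sit in the middle of the usual range. The forecaster judged that the ring with its azo and alkene unit would lie strongly downhill of the starting pair.

Now for the height itself. Every quoted barrier has to say how it was obtained, so we fix a convention: energies are given in electronic energy at ωB97M-V/def2-TZVP//B3LYP-D3(BJ)/def2-SVP in the gas phase and a barrier is counted from the separated molecules, unless something else is named. On that footing, the calculation arrives at a barrier that comes to 17.7 kcal/mol above the separated molecules, in electronic energy at ωB97M-V/def2-TZVP//B3LYP-D3(BJ)/def2-SVP in the gas phase. The blind forecast of 16.0 kcal/mol for the barrier in electronic energy above the separated molecules at ωB97M-V/def2-TZVP//B3LYP-D3(BJ)/def2-SVP in the gas phase came out 1.7 kcal/mol too low, which counts as a hit.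

Next, hold the geometries still and vary the method alone. Side by side, with the saddle point and the minima on both sides kept as optimised at B3LYP-D3(BJ)/def2-SVP, the barrier in electronic energy above the separated molecules in the gas phase comes to 12.4 kcal/mol at B3LYP-D3(BJ)/def2-SVP, 17.7 kcal/mol at M06-2X/6-311+G(d,p), 20.0 kcal/mol at M06-2X/def2-TZVP, 16.3 kcal/mol at ωB97X-D/def2-SVP and 17.7 kcal/mol at ωB97M-V/def2-TZVP. Now take the shifts one at a time: going from B3LYP-D3(BJ)/def2-SVP to ωB97X-D/def2-SVP//B3LYP-D3(BJ)/def2-SVP, in electronic energy in the gas phase, raises the barrier, counted from the separated molecules, by 3.9 kcal/mol. Likewise, going from B3LYP-D3(BJ)/def2-SVP to M06-2X/6-311+G(d,p)//B3LYP-D3(BJ)/def2-SVP, in electronic energy in the gas phase, raises the barrier, counted from the separated molecules, by 5.3 kcal/mol. In the same way, going from B3LYP-D3(BJ)/def2-SVP to M06-2X/def2-TZVP//B3LYP-D3(BJ)/def2-SVP, in electronic energy in the gas phase, raises the barrier, counted from the separated molecules, by 7.6 kcal/mol.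

Where does the step lead once the ring has closed? The path ends with a reaction energy that comes to -42.4 kcal/mol between the minima at the two ends of the path, in electronic energy at ωB97M-V/def2-TZVP//B3LYP-D3(BJ)/def2-SVP in the gas phase. The same path has a reaction energy that comes to -38.5 kcal/mol between the minima at the two ends of the path, in electronic energy at B3LYP-D3(BJ)/def2-SVP in the gas phase. The two sides stand at a reaction energy that comes to -49.2 kcal/mol between the separate, relaxed molecules of the two sides, in electronic energy at ωB97M-V/def2-TZVP//B3LYP-D3(BJ)/def2-SVP in the gas phase. On the reaction energy, the blind forecast of -48.0 kcal/mol for the reaction energy in electronic energy between the separate, relaxed molecules of the two sides at ωB97M-V/def2-TZVP//B3LYP-D3(BJ)/def2-SVP in the gas phase came out 1.2 kcal/mol too high, which counts as a hit.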